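Let us start with what is on the board and take the groups one at a time. Here is the diazo compound, `CN(C)C(=O)[CH:2]=[N+:8]=[N-:5]`. C2 carries one hydrogen and the dimethylamide group, attached through its carbonyl carbon, and C2 is joined to N8, which in turn carries the terminal N5. Nothing but N8 sits on N5. Here is the alkyne, `c1coc(C[C:7]#[CH:9])n1`. C9 is the bare end and carries one hydrogen. C7 carries a methylene group, and that methylene links on to the oxazole ring at the ring carbon between oxygen and nitrogen.

The chain of C2, N8 and N5 has two ends, C2 and N5, and the alkyne has two ends, C7 and C9. They can pair up in two ways, and each way makes one carbon-carbon bond and one carbon-nitrogen bond. On the substituted carbon at carbon path we draw `CN(C)C(=O)[CH:2]=[N+:8]=[N-:5].c1coc(C[C:7]#[CH:9])n1>>CN(C)C(=O)[C@H:2]1[N:8]=[N:5][CH:9]=[C:7]1Cc1ncco1`. C2-C7 forms and N5-C9 forms, C2-N8 drops to a single bond, C7-C9 drops from a triple to a double bond, and the product is the five-membered ring `CN(C)C(=O)[C@H:2]1[N:8]=[N:5][CH:9]=[C:7]1Cc1ncco1`, with the oxazolylmethyl group on C7 right next to C2. On the substituted carbon at nitrogen path we draw `CN(C)C(=O)[CH:2]=[N+:8]=[N-:5].c1coc(C[C:7]#[CH:9])n1>>CN(C)C(=O)[C@@H:2]1[N:8]=[N:5][C:7](Cc2ncco2)=[CH:9]1`. Here C2-C9 forms and N5-C7 forms, C2-N8 again drops to a single bond and C7-C9 to a double bond, and the product is `CN(C)C(=O)[C@H:2]1[CH:9]=[C:7](Cc2ncco2)[N:5]=[N:8]1`, with the oxazolylmethyl group on C7 next to N5. In both rings C2 keeps its hydrogen and its amide group. Both paths start from the same two molecules, and the whole fork lies in which alkyne carbon goes where.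

What should we look for from the structures alone? The forecaster reasoned that the new carbon-carbon bond would be the more developed of the two forming bonds. It reasoned that the site taking the bond to C2 would decide the preference. The forecaster judged that the bare carbon C9 would suit that bond better, with the filled alkyne orbital concentrated there. The forecaster argued that joining C2 to C7 would force the amide group and the oxazolylmethyl group toward one another. The forecaster expected that the path placing the substituted carbon at nitrogen would have the lower barrier.

Unless the sentence names something else, read every energy as electronic energy at ωB97M-V/def2-TZVP on geometries from B3LYP-D3(BJ)/def2-SVP in the gas phase and every barrier as measured from the separated molecules. Concerning the two barriers, the blind forecast that the substituted carbon at nitrogen path would have the lower barrier does not hold: the barrier in electronic energy above the separated molecules at ωB97M-V/def2-TZVP//B3LYP-D3(BJ)/def2-SVP in the gas phase on the substituted carbon at carbon path, 19.5 kcal/mol, and that on the substituted carbon at nitrogen path, 18.5 kcal/mol, are about the same. As a gap between the two, the barrier in electronic energy above the separated molecules at ωB97M-V/def2-TZVP//B3LYP-D3(BJ)/def2-SVP in the gas phase of the substituted carbon at nitrogen path and that of the substituted carbon at carbon path lie 1.0 kcal/mol apart, which counts as about the same. The substituted carbon at nitrogen path and the substituted carbon at carbon path lie too close to name a winner.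

Now we step inside the two transition states, and we need our measures on the board: the bond orders are of Wiberg's kind, in the IAO basis and the charges are IAO charges, at B3LYP-D3(BJ)/def2-SVP. At both saddle points the reacting atoms form a ring of five atoms, and the carbonyl group on C2 is s-trans. On the position along the path, the transition state is early in both paths. The two paths are about the same in the mean share of their change in bond order that the two forming bonds have made and the charge on N5, all at the transition state. What we can still ask about is the balance between the two forming bonds. The synchronicity at the transition state of the substituted carbon at nitrogen path, 0.87, is smaller than that at the transition state of the substituted carbon at carbon path, 0.97. Staying with the new bonds, at the transition state of the substituted carbon at carbon path, C2-C7 and N5-C9 are about equally far along.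

Next we write the charges on the carbons that meet. C7 meets C2 on one path and N5 on the other, and we have to read each label with care. The substituted carbon at carbon structure shows C2 with a charge of -0.18 e at the transition state of the substituted carbon at carbon path, C7 with a charge of -0.04 e and C9 with a charge of -0.24 e. The substituted carbon at nitrogen structure shows C2 with a charge of -0.16 e at the transition state of the substituted carbon at nitrogen path, C9 with a charge of -0.22 e and C7 with a charge of -0.06 e.

Now we go on to the two rings at the ends of the paths: the reaction energy in electronic energy between the separate, relaxed molecules of the two sides at ωB97M-V/def2-TZVP//B3LYP-D3(BJ)/def2-SVP in the gas phase on the substituted carbon at nitrogen path, -52.7 kcal/mol, is higher than that on the substituted carbon at carbon path, -54.8 kcal/mol. For the last entry on the board, the barrier in electronic energy above the separated molecules at B3LYP-D3(BJ)/def2-SVP in the gas phase on the substituted carbon at carbon path, 12.2 kcal/mol, and that on the substituted carbon at nitrogen path, 12.3 kcal/mol, are about the same.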